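I look at the groups on the reacting atoms in `C[C:1]1=[CH:4]C[CH:2]=[CH:5]1.FC(F)[CH:8]=[O:3]>>C[C:1]1=[CH:5][C@@H:2]2C[C@H:4]1[C@@H:8](C(F)F)[O:3]2`. The methyl group sits on C1, and C1 is double-bonded to C4, a ring carbon with one hydrogen. C4 is one end of the diene. C2 is the other end, also with one hydrogen, and the ring's methylene carbon lies between C2 and C4. C5 stands between C2 and C1. On the other molecule the difluoromethyl group sits on C8, and C8 is double-bonded to O3.

As drawn, from left to right, this step is a hetero-Diels-Alder reaction of a diene with a heterodienophile.

Now I commit to the bonds. C4-C8 forms. C2-O3 forms. C8-O3 drops to a single bond. C4-C1 and C5-C2 drop to single bonds. C1-C5 rises to a double bond. That gives `C[C:1]1=[CH:5][C@@H:2]2C[C@H:4]1[C@@H:8](C(F)F)[O:3]2`, with the methyl group still on C1.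

Next I fix the geometries. The saddle point and the minima on both sides were optimised at B3LYP-D3(BJ)/def2-SVP, and every other level here is a single point on them. The saddle point is exo, and at it the reacting atoms form a ring of six atoms. How high is the barrier at the geometry's own level? What do the other two levels give on these same geometries? And what happens to the reaction energy?

What follows is electronic energy at B3LYP-D3(BJ)/def2-SVP in the gas phase, with each barrier counted from the separated molecules, wherever nothing else is named. For this step the calculation finds an 8.7 kcal/mol barrier above the separated molecules, in electronic energy at B3LYP-D3(BJ)/def2-SVP in the gas phase. On the same geometries, the next level gives a 14.7 kcal/mol barrier above the separated molecules, in electronic energy at B3LYP/6-31G(d)//B3LYP-D3(BJ)/def2-SVP in the gas phase. The remaining level comes out with an 11.3 kcal/mol barrier above the separated molecules, in electronic energy at ωB97X-D/def2-SVP//B3LYP-D3(BJ)/def2-SVP in the gas phase.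

Now the far end of the step, the product against the reactants. The geometry's own level has a -18.7 kcal/mol reaction energy between the separate, relaxed molecules of the two sides, in electronic energy at B3LYP-D3(BJ)/def2-SVP in the gas phase. On the same geometries, the next level comes to a -12.8 kcal/mol reaction energy between the separate, relaxed molecules of the two sides, in electronic energy at B3LYP/6-31G(d)//B3LYP-D3(BJ)/def2-SVP in the gas phase. The remaining level comes to a -23.4 kcal/mol reaction energy between the separate, relaxed molecules of the two sides, in electronic energy at ωB97X-D/def2-SVP//B3LYP-D3(BJ)/def2-SVP in the gas phase.

I go back to the barrier and set each of the other levels against the geometry's own level, in the same sequence. In electronic energy in the gas phase, the change from B3LYP-D3(BJ)/def2-SVP to B3LYP/6-31G(d)//B3LYP-D3(BJ)/def2-SVP raises the barrier, counted from the separated molecules, by 6.0 kcal/mol. Last, in electronic energy in the gas phase, the change from B3LYP-D3(BJ)/def2-SVP to ωB97X-D/def2-SVP//B3LYP-D3(BJ)/def2-SVP raises the barrier, counted from the separated molecules, by 2.6 kcal/mol.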